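How much does it cost to place one methyl carbon between an aryloxide oxygen and a bromine atom? The case is `O=[N+]([O-])c1c2c([c:5](c(c1)C(=O)NCCCC)[O-:9])nccc2.[CH3:1][Br:2]>>[O:9]([c:5]1c2c(cccn2)c([N+](=O)[O-])cc1C(NCCCC)=O)[CH3:1].[Br-:2]`. What happens here is a halide displacement at carbon by an aryloxide.

The substrate is drawn as an anion at O9, which is bonded to the ring carbon C5. One neighbour of C5 bears the butylamide group. The other is a ring-fusion carbon bonded to the ring nitrogen, and the nitro group stands on the carbon para to C5. The bromomethane offers C1, which bears three hydrogens and Br2. Between the two sides of the equation, O9-C1 forms and C1-Br2 breaks, and the anion on the product side is bromide.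

The drawn structures leave several matters open. How long are these two bonds at the saddle point? How much bonding does each have there? What is the bond order of C5-O9, a bond drawn single on both sides? Which partner gives up electrons?

On the bromine side, the computed structures show a C1-Br2 length of 1.96 Å at the path's reactant end and C1-Br2 at 2.55 Å in the transition state. On the oxygen side, they show O9-C1 of length 1.86 Å at the transition state and O9-C1 at 1.46 Å in the path's last minimum.

For the bonding itself, bond orders (Wiberg) and charges stem from GFN2-xTB. The two reacting bonds have an O9-C1 bond order of 0.45 at the saddle point and a C1-Br2 bond order of 0.43. The bond from the ring to the oxygen appears with a C5-O9 bond order of 1.35.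

On the question of the electrons, the substrate has given up charge at the saddle point, and the bromomethane has taken up charge at the saddle point.

That leaves the cost posed at the outset. The energies and structures were produced by OrbMol v2 (a neural network potential). For the energy, values are gas-phase electronic energy, counted from the partners' complex, unless said otherwise. The calculation places C1 between O9 and Br2 at the top of a 23.0 kcal/mol barrier. One initial conformer underlies the barrier. The potential stands in for ωB97M-V/def2-TZVPD.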